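As drawn, `CC(=O)[C:4]#[N+:8][O-:3]` carries an acetyl group on C4, the carbon end of a chain that runs through N8, formally positive, to O3, formally negative. Its partner `[CH:7]#[C:1]C(=O)N(C)C` is a terminal alkyne: C7 bears only a hydrogen, and C1 bears the carbonyl carbon of a dimethylamide group.

Which bonds must change? C4-C7 forms and O3-C1 forms, so a ring of five atoms closes in the product `CC(=O)[c:4]1[cH:7][c:1](C(=O)N(C)C)[o:3][n:8]1`. The acetyl group stays on C4 and the amide group on C1, next to the ring oxygen.

How high would one place the climb from the structures alone? The forecaster reasoned that both substituents pull the frontier orbitals of their partners down. It reasoned that the pairing would therefore be weakly polarised, and it expected no great acceleration from the substituents. The forecaster mistakenly thought that a linear dipole should need little bending to reach the saddle point (such a dipole must in fact bend considerably), and from that premise it concluded that the barrier should stay on the low side.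

What of the energy released? The forecaster argued that two pi bonds would be traded for two sigma bonds. It expected further gain from a stabilised ring conjugated to both carbonyl groups, and it thought that consuming a triple bond should add to the release.

An energy needs a convention: what follows is electronic energy at ωB97M-V/def2-TZVP on geometries from B3LYP-D3(BJ)/def2-SVP in the gas phase wherever nothing else is named, with each barrier counted from the separated molecules.

For the height of the saddle point, the calculation gives a barrier of 8.6 kcal/mol in electronic energy above the separated molecules at ωB97M-V/def2-TZVP//B3LYP-D3(BJ)/def2-SVP in the gas phase. The blind forecast of 12.0 kcal/mol for the barrier in electronic energy above the separated molecules at ωB97M-V/def2-TZVP//B3LYP-D3(BJ)/def2-SVP in the gas phase was 3.4 kcal/mol too high.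

Across the whole step the computed result is a reaction energy in electronic energy between the separate, relaxed molecules of the two sides at ωB97M-V/def2-TZVP//B3LYP-D3(BJ)/def2-SVP in the gas phase that comes to -87.6 kcal/mol. On that quantity, the blind forecast of -65.0 kcal/mol for the reaction energy in electronic energy between the separate, relaxed molecules of the two sides at ωB97M-V/def2-TZVP//B3LYP-D3(BJ)/def2-SVP in the gas phase was 22.6 kcal/mol too high.

What do other levels make of the same geometries? With the saddle point and the minima on both sides kept as optimised at B3LYP-D3(BJ)/def2-SVP, the barrier in electronic energy above the separated molecules in the gas phase comes to 3.2 kcal/mol at B3LYP-D3(BJ)/def2-SVP, 7.9 kcal/mol at B3LYP/6-31G(d), 10.4 kcal/mol at ωB97X-D/def2-TZVP and 8.6 kcal/mol at ωB97M-V/def2-TZVP. Seen against the geometry's own level, going from B3LYP-D3(BJ)/def2-SVP to B3LYP/6-31G(d)//B3LYP-D3(BJ)/def2-SVP, in electronic energy in the gas phase, raises the barrier, counted from the separated molecules, by 4.6 kcal/mol. Likewise, going from B3LYP-D3(BJ)/def2-SVP to ωB97X-D/def2-TZVP//B3LYP-D3(BJ)/def2-SVP, in electronic energy in the gas phase, raises the barrier, counted from the separated molecules, by 7.2 kcal/mol.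

What does a surrounding medium do to the climb? With toluene, going from the gas phase to a conductor-like polarizable continuum model of toluene at B3LYP-D3(BJ)/def2-SVP, in electronic energy, raises the barrier, counted from the separated molecules, by 1.2 kcal/mol, and going from the gas phase to the SMD (solvation model based on density) continuum model of toluene at B3LYP-D3(BJ)/def2-SVP, in electronic energy, raises the barrier, counted from the separated molecules, by 1.7 kcal/mol. With acetonitrile, going from the gas phase to a conductor-like polarizable continuum model of acetonitrile at B3LYP-D3(BJ)/def2-SVP, in electronic energy, raises the barrier, counted from the separated molecules, by 2.2 kcal/mol, and going from the gas phase to the SMD (solvation model based on density) continuum model of acetonitrile at B3LYP-D3(BJ)/def2-SVP, in electronic energy, raises the barrier, counted from the separated molecules, by 2.1 kcal/mol.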